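In `C[C@@H:3]1[C:9](c2ccoc2)=[CH:1][CH2:2][S:7]1(=O)=O>>C/[CH:3]=[C:9](/c1ccoc1)[CH:1]=[CH2:2].O=[S:7]=O`, a methyl group and one hydrogen sit on C3, a stereogenic carbon that stands between S7 and C9. Next to C3, the ring carbon C9 carries a furan ring, attached through a furan carbon one atom removed from the furan oxygen. C9 is joined by a double bond to C1, which bears one hydrogen, and C1 is bonded to C2, a methylene carbon attached to S7. These five atoms, C3, C9, C1, C2 and S7, make up a five-membered ring, and S7 is a sulfone sulfur with two doubly bonded oxygens. C3-S7 breaks and C2-S7 breaks, which opens the ring and releases S7 with its two oxygens as sulfur dioxide. C9-C1 drops to a single bond, C3-C9 rises to a double bond, and C1-C2 rises to a double bond. In the open-chain diene that results, C2 is a terminal methylene end and C3, now a doubly bonded carbon, has its methyl group opposite the furan ring across that bond. For this reaction's class there is a card (the numbers of one class's reactions, counted together), made from 36 reactions that we computed ourselves; as drawn, each is a cheletropic loss of sulfur dioxide from a 3-sulfolene to a diene; all of them start from a 2-methyl-3-sulfolene with a group at position 3, or a 2-phenyl-3-sulfolene with a group at position 3 or 4; where a reaction has more than one path, the card counts the one that forms the new stereogenic double bond in the (E) form. A barrier counts from the minimum at the reactant end of the path; all energies are electronic, at ωB97M-V/def2-TZVP//B3LYP-D3(BJ)/def2-SVP in the gas phase. The barriers on the card centre on a median of 36.9 kcal/mol and, for eight of ten, stay between 29.6 kcal/mol and 38.4 kcal/mol. The card's test on itself: each member is left out in turn and given the median of the others; the mean absolute error is 2.7 kcal/mol, and 53% of the estimates lie within two kcal/mol. The card's estimate for this reaction, made without it, comes to 36.9 kcal/mol. This reaction's barrier from the calculation itself is 38.4 kcal/mol. Held against the range that eight in ten of the card's barriers fill, this barrier lies at its upper edge, within 0.1 kcal/mol of that end. 1.5 kcal/mol too low: so the estimate came out, a miss smaller than the card's mean error of 2.7 kcal/mol. The two breaking bonds go by length on the card: the shorter of each reaction with the shorter ones, the longer with the longer; at the saddle point, in eight of ten of the card's reactions the shorter breaking bond (C3-S7 here) measures between 2.13 Å and 2.29 Å; the card's estimate is 2.22 Å, the calculated length 2.16 Å; in eight of ten of the card's reactions the longer breaking bond (C2-S7 here) measures between 2.41 Å and 2.49 Å; the card's estimate is 2.44 Å, the calculated length 2.51 Å.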